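`CC[N+:2](=[CH2:6])[O-:9].CO[C:1]#[CH:7]`

What does replacing the ethyl group on N2 by a phenyl group do to the step in which `C#COC` adds to `C=[N+]([O-])CC` or to `C=[N+]([O-])c1ccccc1`?

The answer starts from the drawn reaction of the ethyl member, `CC[N+:2](=[CH2:6])[O-:9].CO[C:1]#[CH:7]>>CC[N:2]1[CH2:6][CH:7]=[C:1](OC)[O:9]1`. Two bonds form, C6-C7 and O9-C1, and they close a ring of five atoms: N2, C6, C7, C1 and O9. C6-N2 drops to a single bond and C7-C1 drops to a double bond. The changed group stands on N2. N2 forms no new bond, but it is bonded to C6 and to O9, and each of these two atoms receives one of the new bonds. The change sits on an atom of the ring, next to an end of each new bond. Three questions are open. How far does the barrier move between the two members? How far has each new bond come at each transition state? Where does each member's step end?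

The barrier comes first. Unless something else is named, an energy here is an electronic energy at ωB97M-V/def2-TZVP on geometries from B3LYP-D3(BJ)/def2-SVP in the gas phase, and a barrier is counted from the separated molecules. In the calculation, going from the ethyl member to the phenyl member lowers the barrier in electronic energy above the separated molecules at ωB97M-V/def2-TZVP//B3LYP-D3(BJ)/def2-SVP in the gas phase by 3.4 kcal/mol, from 11.4 kcal/mol to 8.0 kcal/mol.

Now the transition states. The group on N2 is one atom away from C6, an end of C6-C7. Has C6-C7 come as far in the phenyl member as in the ethyl member? The group is also one atom away from O9, an end of O9-C1, and the same question goes to that bond, and then to how evenly the two bonds change. The bond orders are of Wiberg's kind, in the IAO basis, at B3LYP-D3(BJ)/def2-SVP. On all of these counts, the two members are about the same in the mean share of their change in bond order that the two forming bonds have made, the share of its change in bond order that C6-C7 has made, the share of its change in bond order that O9-C1 has made and the synchronicity, all at the transition state. Along the path, the transition state is early in both members.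

Now the end of the step. Each member ends in the closed ring, `CC[N:2]1[CH2:6][CH:7]=[C:1](OC)[O:9]1` for ethyl and `CO[C:1]1=[CH:7][CH2:6][N:2](c2ccccc2)[O:9]1` for phenyl, with the methoxy group on C1 and O9 bonded to N2. For these two products, the computed result is that the reaction energy in electronic energy between the separate, relaxed molecules of the two sides at ωB97M-V/def2-TZVP//B3LYP-D3(BJ)/def2-SVP in the gas phase for the ethyl member, -61.3 kcal/mol, is higher than that for the phenyl member, -64.5 kcal/mol.

The energies of the optimised geometries themselves give a second reading of the two barriers: the barrier in electronic energy above the separated molecules at B3LYP-D3(BJ)/def2-SVP in the gas phase for the phenyl member, 2.8 kcal/mol, is lower than that for the ethyl member, 5.9 kcal/mol.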